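Start with what hangs on the reacting atoms. In `C1CC1[NH2+:7][BH3-:5]`, a cyclopropyl group sits on N7, and N7 also carries two hydrogens, one of them H7. N7 is bonded to B5, and B5 carries three hydrogens, one of them H5. As drawn, N7 has a plus charge and B5 a minus charge. In `CC/[CH:9]=[N:4]/C`, C9 carries an ethyl group and one hydrogen, N4 carries a methyl group, and a double bond joins C9 and N4. The reaction as drawn is `C1CC1[NH2+:7][BH3-:5].CC/[CH:9]=[N:4]/C>>C1CC1[NH:7][BH2:5].CC[CH2:9][NH:4]C`. As drawn, from left to right, this step is a transfer of two hydrogens from an amine borane to an imine.

Reading the two sides against each other, H7 goes from N7 to N4, and H5 goes from B5 to C9. So H7-N7 and B5-H5 break, H7-N4 and H5-C9 form, and C9-N4 drops to a single bond. On the right-hand side N7 and B5 are still joined, and as drawn both are now uncharged. The cyclopropyl group on N7, the ethyl group on C9 and the methyl group on N4 stay as they were.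

A word on the numbers: the setting, unless another is named: electronic energy, B3LYP-D3(BJ)/def2-SVP, the gas phase, with a barrier measured from the complex of the two partners. Charges are IAO charges and bond orders are Wiberg bond orders in the IAO basis. The path runs in one stage.

Begin with the atoms that move, H7 and H5, and read each against its old and its new partner: N7 and N4 for H7, B5 and C9 for H5. In the calculation, the point at 25% of the stretch of the path in which the bonds change has an electronic energy at B3LYP-D3(BJ)/def2-SVP in the gas phase of 15.5 kcal/mol above the complex of the two partners, with 1.55 Å for H7-N4 (bond order 0.20), 1.85 Å for H5-C9 (0.10), 1.08 Å for H7-N7 (0.69), 1.24 Å for B5-H5 (0.85).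

Where does the transition state lie? The transition state comes at 42% of the stretch of the path in which the bonds change. How high is that point? Here the calculation finds a barrier of 20.2 kcal/mol at B3LYP-D3(BJ)/def2-SVP in the gas phase, in electronic energy, above the complex of the two partners. Beside that figure stands a barrier of 24.1 kcal/mol at ωB97M-V/def2-TZVP//B3LYP-D3(BJ)/def2-SVP in the gas phase, in electronic energy, above the complex of the two partners. How far have the four forming and breaking bonds come there? The four forming and breaking bonds have made 36% of their change in bond order at the transition state, on average: by that measure (under 40% early, over 60% late) it is early; where it lies on the way, in per cent of the stretch, is another measure.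

Now back to the same four bonds, H7-N4, H5-C9, H7-N7 and B5-H5, on the other side of the transition state. Along the computed path, the point at 96% of the stretch of the path in which the bonds change has an electronic energy at B3LYP-D3(BJ)/def2-SVP in the gas phase of 9.1 kcal/mol below the complex of the two partners, with 1.02 Å for H7-N4 (bond order 0.88), 1.12 Å for H5-C9 (0.85), 2.04 Å for H7-N7 (0.03), 1.90 Å for B5-H5 (0.08). At 96% of that stretch the path is not yet at its end: the energy there lies 8.6 kcal/mol above the minimum at the product end of the path. For the step as a whole, the calculation gives a -17.7 kcal/mol reaction energy at B3LYP-D3(BJ)/def2-SVP in the gas phase, in electronic energy, between the minima at the two ends of the path.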